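`C[C:7](=[S:4])[O:8][c:3]1ccccc1C1OCCO1`

The ring carbon C3 carries the oxygen O8, and the ring carbon next to C3 bears a five-membered ring with two oxygen atoms, attached through the carbon between those two oxygens. O8 in turn links C3 to C7, and C7 holds a methyl group and a double bond to the sulfur S4. The step as drawn is `C[C:7](=[S:4])[O:8][c:3]1ccccc1C1OCCO1>>C[C:7]([S:4][c:3]1ccccc1C1OCCO1)=[O:8]`. The step drawn here, read from left to right, is a 1,3 shift of an aryl group from oxygen to sulfur in O-aryl thiono compounds. A comparison of the two sides shows that C3-S4 forms and C3-O8 breaks. In the same step, O8-C7 rises to a double bond and C7-S4 drops to a single bond. The methyl group and both rings appear unchanged on the two sides of the arrow, and C7 stays bonded to both O8 and S4.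

This leaves several questions open. Does an intermediate interrupt the path? How long are the two bonds at C3 at the saddle point, and how far has each changed there? What happens to the charges on O8 and S4? How high is the barrier, and where does the step end?

The path has a single stage. The two ends of the path supply reference lengths, C3-O8 at 1.39 Å at the reactant end of the path and C3-S4 at 1.79 Å at the product end of the path. Between these ends, the optimised saddle point has C3-S4 at 2.30 Å and C3-O8 at 1.87 Å at the transition state.

Lengths alone leave the progress of each bond open, and bond orders and charges supply the next measure: charges are IAO charges and bond orders are Wiberg bond orders in the IAO basis, at B3LYP-D3(BJ)/def2-SVP. The saddle point carries a bond order of 0.53 for C3-S4 at the transition state and a bond order of 0.43 for C3-O8. Around C7, the same structure has a bond order of 1.49 for O8-C7 and a bond order of 1.37 for C7-S4. In terms of progress, C3-S4 has made 52% of its change in bond order, and C3-O8 has made 55% of its change in bond order. C3-O8 and C3-S4 are about equally far along at the transition state. This is a central transition state.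

The charges come next, atom by atom. For the oxygen, the calculation has O8 with a charge of -0.27 e at the reactant end of the path and O8 with a charge of -0.35 e at the transition state. For the sulfur, the corresponding pair is S4 with a charge of -0.16 e at the reactant end of the path and S4 with a charge of -0.05 e at the transition state.

The remaining questions concern energy. Unless something else is named, an energy here is an electronic energy at M06-2X/def2-TZVP on geometries from B3LYP-D3(BJ)/def2-SVP in the gas phase and a barrier is counted from the minimum at the reactant end of the path. For the climb from the starting material to the saddle point, the calculation gives a barrier of 44.8 kcal/mol in electronic energy above the minimum at the reactant end of the path at M06-2X/def2-TZVP//B3LYP-D3(BJ)/def2-SVP in the gas phase. How much does the choice of functional and basis set matter? One set of structures, the saddle point and the minima on both sides as optimised at B3LYP-D3(BJ)/def2-SVP, gives a barrier in electronic energy above the minimum at the reactant end of the path in the gas phase of 39.9 kcal/mol at B3LYP-D3(BJ)/def2-SVP, 40.3 kcal/mol at B3LYP/6-31G(d), 39.3 kcal/mol at PBE0-D3(BJ)/def2-TZVP, 42.2 kcal/mol at ωB97M-V/def2-TZVP and 44.8 kcal/mol at M06-2X/def2-TZVP. Does a continuum medium move the barrier? At B3LYP-D3(BJ)/def2-SVP, in electronic energy, the SMD (solvation model based on density) continuum model of acetonitrile in place of the gas phase moves the barrier, counted from the reactant at its lowest located minimum, by 0.0 kcal/mol: the two values count as about the same. Where does the step end? The two minima are separated by a reaction energy that comes to -11.4 kcal/mol in electronic energy between the minima at the two ends of the path at M06-2X/def2-TZVP//B3LYP-D3(BJ)/def2-SVP in the gas phase.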